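Which bonds change in the step `O=C[C:9]1([CH:4]=[O:7])C[CH2:3]1>>O=C[C:9]1=[CH:4][O:7][CH2:3]C1`, and where does its barrier stand among the steps of its class?

C3-O7 has to be made and C9-C3 has to be broken; in the same step C9-C4 rises to a double bond and C4-O7 drops to a single bond. What is called its class here: steps of two public data sets, computed anew, whose bonds form, break and change in order between the same elements and in the same pattern as this one's.

The reactant `O=C[C:9]1([CH:4]=[O:7])C[CH2:3]1` is a cyclopropane with two formyl groups on one ring carbon. That ring carbon is C9, and it carries no hydrogen. The three-membered ring consists of C9, the methylene carbon C3 and a second methylene carbon that has no label, and these two methylene carbons are bonded to each other. C3 carries two hydrogens and no substituent. One of the two formyl groups is the reacting one: its carbon C4 is bonded to C9, carries one hydrogen and is double bonded to O7. The other formyl group keeps all its bonds in this step, and so does the unlabelled methylene carbon. No hydrogen moves, neither structure carries a formal charge, and reactant and product are isomers. At the saddle point the reacting atoms C3, C9, C4 and O7 form a ring of four atoms.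

The product `O=C[C:9]1=[CH:4][O:7][CH2:3]C1` is a dihydrofuran, with a new five-membered ring of O7, C3, the unlabelled methylene carbon, C9 and C4. The ring oxygen O7 now bears C3 and C4, and C9 bears the remaining formyl group.

Counted from the minimum at the reactant end of the path: electronic energies, gas phase, geometries from B3LYP-D3(BJ)/def2-SVP throughout. At M06-2X/def2-TZVP this step's barrier is 49.7 kcal/mol, at ωB97M-V/def2-TZVP 46.9 kcal/mol: a move by -2.8 kcal/mol. Over 241 steps of the class, computed alike, that change has a median of -0.4 kcal/mol; its middle eight tenths run from -1.3 kcal/mol to +0.7 kcal/mol: this step lies under the lower end of that span. The class's median move, -0.4 kcal/mol, is small: what counts on a next step of this class computed alike is the allowance: the barrier at M06-2X/def2-TZVP with the median added came within 1.1 kcal/mol of the barrier at ωB97M-V/def2-TZVP in eight of ten or more of these steps. On this step itself 49.7 kcal/mol with the median added gives 49.3 kcal/mol, 2.4 kcal/mol from the 46.9 kcal/mol at ωB97M-V/def2-TZVP: outside that allowance; without the median added the miss is 2.8 kcal/mol; this step is one of the 241 steps counted.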